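Question: for the addition of `N#C/[CH:6]=[CH:8]/C#N` to `C[C:9]1=[CH:5][CH:1]=[CH:4]C1`, say which bonds change and how high the barrier of the step is when the same saddle point is evaluated with several levels of theory.

Answer. Two new bonds are made: C9-C6 forms and C4-C8 forms. The labelled reaction is `C[C:9]1=[CH:5][CH:1]=[CH:4]C1.N#C/[CH:6]=[CH:8]/C#N>>C[C@@:9]12C[C@@H:4]([CH:1]=[CH:5]1)[C@@H:8](C#N)[C@@H:6]2C#N`. C9 is the ring carbon of `C[C:9]1=[CH:5][CH:1]=[CH:4]C1` that bears the methyl group, and C4 is the other end of the same chain of four carbons, C9, C5, C1 and C4. C6 and C8 are the two carbons of `N#C/[CH:6]=[CH:8]/C#N`, each carrying a cyano group. Within the four-carbon chain, C9-C5 drops to a single bond and C1-C4 drops to a single bond, while C5-C1 rises to a double bond. In the dinitrile, C6-C8 drops to a single bond. No bond is broken outright. At the transition state the reacting atoms C9, C5, C1, C4, C8 and C6 form a ring of six atoms, and the product `C[C@]12C=C[C@H](C1)[C@@H](C#N)[C@@H]2C#N` is bicyclic.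

What remains open is a matter of energy. How high does the saddle point lie above the two molecules? Does that height stay put when only the level of theory is exchanged and the geometries are kept?

A convention comes before any value: energies are given in electronic energy at ωB97M-V/def2-TZVP//B3LYP-D3(BJ)/def2-SVP in the gas phase, unless something else is named, and a barrier is counted from the separated molecules. Under this convention the computed result is an 8.3 kcal/mol barrier in electronic energy above the separated molecules at ωB97M-V/def2-TZVP//B3LYP-D3(BJ)/def2-SVP in the gas phase.

Now the same structures with the other levels, each held against the level of the geometry. For the change of basis set alone, set against B3LYP-D3(BJ)/def2-SVP, B3LYP-D3(BJ)/6-31G(d)//B3LYP-D3(BJ)/def2-SVP moves the barrier, counted from the separated molecules, by 0.8 kcal/mol, which counts as about the same, both in electronic energy in the gas phase. For the next functional, set against B3LYP-D3(BJ)/def2-SVP, M06-2X/6-311+G(d,p)//B3LYP-D3(BJ)/def2-SVP raises the barrier, counted from the separated molecules, by 1.9 kcal/mol, both in electronic energy in the gas phase. For the remaining one, set against B3LYP-D3(BJ)/def2-SVP, PBE0-D3(BJ)/def2-SVP//B3LYP-D3(BJ)/def2-SVP lowers the barrier, counted from the separated molecules, by 3.0 kcal/mol, both in electronic energy in the gas phase. Side by side, with the saddle point and the minima on both sides kept as optimised at B3LYP-D3(BJ)/def2-SVP, the barrier in electronic energy above the separated molecules in the gas phase comes to 3.6 kcal/mol at B3LYP-D3(BJ)/def2-SVP, 2.8 kcal/mol at B3LYP-D3(BJ)/6-31G(d), 5.6 kcal/mol at M06-2X/6-311+G(d,p), 0.6 kcal/mol at PBE0-D3(BJ)/def2-SVP and 8.3 kcal/mol at ωB97M-V/def2-TZVP.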